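In `Fc1cccc([C:5]#[N+:6][S-:9])c1`, C5 carries a phenyl ring with one fluorine on it and is joined to N6, which bears a formal positive charge; next to N6 stands the terminal S9, with a formal negative charge. Its partner `C[C:2]#[C:7]Br` is an alkyne with a methyl group on C2 and a bromine on C7. The reaction as drawn is `Fc1cccc([C:5]#[N+:6][S-:9])c1.C[C:2]#[C:7]Br>>C[c:2]1[c:5](-c2cccc(F)c2)[n:6][s:9][c:7]1Br`. The new bonds are C5-C2 and S9-C7. A five-membered ring closes in the product.

As drawn, from left to right, this step is a 1,3-dipolar cycloaddition of a nitrile sulfide to an alkyne.

How high is the climb to the saddle point of this step? And what becomes of that figure when the kind of energy, the level of theory or the medium changes? Barriers are counted from the separated molecules; unless something else is named they are given in electronic energy, in the gas phase, at ωB97M-V/def2-TZVP//B3LYP-D3(BJ)/def2-SVP.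

Start from the bare electronic energy, where the calculation gives a barrier in electronic energy above the separated molecules at ωB97M-V/def2-TZVP//B3LYP-D3(BJ)/def2-SVP in the gas phase that comes to 14.4 kcal/mol. The first correction brings a barrier in electronic energy with zero-point energy above the separated molecules at ωB97M-V/def2-TZVP//B3LYP-D3(BJ)/def2-SVP in the gas phase that comes to 15.0 kcal/mol.

The enthalpy of activation is the difference in enthalpy between the saddle point and the separated molecules, which adds the thermal energy of the molecules and the pressure-volume term to the electronic and zero-point energy. The climb comes out as a barrier in enthalpy above the separated molecules at ωB97M-V/def2-TZVP//B3LYP-D3(BJ)/def2-SVP in the gas phase that comes to 14.8 kcal/mol.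

Four further versions differ in the treatment of low modes and the standard state. The first is a barrier in free energy (harmonic, 1 atm) above the separated molecules at ωB97M-V/def2-TZVP//B3LYP-D3(BJ)/def2-SVP in the gas phase that comes to 26.1 kcal/mol. The second is a barrier in free energy (low modes after Grimme, 1 atm) above the separated molecules at ωB97M-V/def2-TZVP//B3LYP-D3(BJ)/def2-SVP in the gas phase that comes to 27.3 kcal/mol. The third is a barrier in free energy (harmonic, 1 M) above the separated molecules at ωB97M-V/def2-TZVP//B3LYP-D3(BJ)/def2-SVP in the gas phase that comes to 24.2 kcal/mol. The fourth is a barrier in free energy (low modes after Grimme, 1 M) above the separated molecules at ωB97M-V/def2-TZVP//B3LYP-D3(BJ)/def2-SVP in the gas phase that comes to 25.4 kcal/mol.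

The level of theory is the next thing to vary, on the same structures. On the geometries optimised at B3LYP-D3(BJ)/def2-SVP, the saddle point's and those of the minima on both sides, the barrier in electronic energy above the separated molecules in the gas phase comes to 11.0 kcal/mol at B3LYP-D3(BJ)/def2-SVP, 11.0 kcal/mol at B3LYP-D3(BJ)/6-31G(d), 12.6 kcal/mol at PBE0-D3(BJ)/def2-TZVP, 17.2 kcal/mol at ωB97X-D/def2-TZVP and 14.4 kcal/mol at ωB97M-V/def2-TZVP.

How far does a surrounding solvent move the barrier? Going from the gas phase to a conductor-like polarizable continuum model of acetonitrile at B3LYP-D3(BJ)/def2-SVP, in electronic energy, raises the barrier, counted from the separated molecules, by 1.7 kcal/mol. Going from the gas phase to the SMD (solvation model based on density) continuum model of acetonitrile at B3LYP-D3(BJ)/def2-SVP, in electronic energy, raises the barrier, counted from the separated molecules, by 2.1 kcal/mol. Going from the gas phase to a conductor-like polarizable continuum model of toluene at B3LYP-D3(BJ)/def2-SVP, in electronic energy, moves the barrier, counted from the separated molecules, by 0.9 kcal/mol, which counts as about the same. Going from the gas phase to the SMD (solvation model based on density) continuum model of toluene at B3LYP-D3(BJ)/def2-SVP, in electronic energy, raises the barrier, counted from the separated molecules, by 2.0 kcal/mol.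

Where does the step lead? The step ends with a -72.3 kcal/mol reaction energy in electronic energy between the minima at the two ends of the path at B3LYP-D3(BJ)/def2-SVP in the gas phase. Its path also carries a -82.7 kcal/mol reaction energy in electronic energy between the minima at the two ends of the path at ωB97M-V/def2-TZVP//B3LYP-D3(BJ)/def2-SVP in the gas phase.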